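Which bonds change in the step `C[C:4]1=[CH:6][S:1][C@H:2]1c1cccnc1>>C/[C:4]([CH:6]=[S:1])=[CH:2]\c1cccnc1`, and what sits at its reacting atoms?

As drawn, from left to right, this step is a four-electron ring opening of a 2H-thiete.

S1-C2 has to break, and no new bond joins two atoms that were apart in the reactant. S1-C6 rises to a double bond, C4-C2 rises to a double bond, and C6-C4 drops to a single bond. The reactant is a four-membered ring of S1, C6, C4 and C2, in which sulfur is bonded to both C6 and C2. C2 is a stereocentre carrying one hydrogen and a pyridine ring, attached through the ring carbon beta to the nitrogen. C4 carries a methyl group, and C6 carries one hydrogen. The product is an open chain ending in a thioaldehyde group, with S1 as its terminal atom and C6 as its carbon. The methyl group and the pyridine ring stand on the same side of the new alkene as drawn, and C2 is a stereocentre no longer.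

The zero of every barrier is the reactant at its lowest located minimum; the structures are the gas-phase ones throughout, and a solvent model is laid on them in single-point calculations; the level is B3LYP-D3(BJ)/def2-SVP throughout, and the kind of energy is electronic.

From the gas phase to a conductor-like polarizable continuum model of toluene this step's barrier goes from 19.2 kcal/mol to 18.4 kcal/mol: a change of -0.8 kcal/mol.

In the class as counted, 106 steps, the median of the shifts is -0.6 kcal/mol, and -1.1 kcal/mol to -0.1 kcal/mol is the span of eight in ten; this step belongs to those counted and lies within that span.

Should a further step of the class come up, the barrier in the conductor-like model of toluene is estimated as the one in the gas phase less 0.6 kcal/mol; the margin on that is 0.5 kcal/mol, the span's greatest distance from the median; the margin takes up the spread of the shift: how near a continuum model comes to a real solvent is another matter; the margin of this class is larger than half of its median shift (0.5 kcal/mol against 0.6 kcal/mol): in eight of ten counted steps the barrier shifts the same way, by -1.1 kcal/mol at one end and -0.1 kcal/mol at the other, so the class gives the direction and not the size.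

Taking this step as the case, 19.2 kcal/mol less 0.6 kcal/mol is 18.6 kcal/mol; computed in the conductor-like model of toluene, the barrier is 18.4 kcal/mol, and that leaves 0.2 kcal/mol, inside the margin; had nothing been taken off, 0.8 kcal/mol would lie between the two. On the same geometries the more reliable ωB97M-V/def2-TZVP gives this step a gas-phase barrier of 26.5 kcal/mol.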